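The step starts from this drawn reaction: `CC(=O)c1ccc([C:5]2=[CH:9][CH2:4][N:1]=[N:6][CH2:8]2)cc1>>CC(=O)c1ccc([C:5]([CH:9]=[CH2:4])=[CH2:8])cc1.[N:1]#[N:6]`. On the left stands a six-membered ring of four carbons and two nitrogens. N1 and N6 are joined by a double bond. N1 carries the methylene carbon C4, and N6 carries the methylene carbon C8. C5 bears an aryl ring with an acetyl group in its para position, and C5 is doubly bonded to C9, the one ring carbon with a single hydrogen. C8 stands next to C5, and C4 stands next to C9, so the two methylene ends have different neighbours.

The step drawn here, read from left to right, is a retro-Diels-Alder loss of dinitrogen from a 3,6-dihydropyridazine to a diene.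

C4-N1 and C8-N6 break. C4-C9 rises to a double bond, C5-C8 rises to a double bond, N1-N6 rises to a triple bond, and C9-C5 drops to a single bond. N1 and N6 leave as dinitrogen, and the aryl ring stays on C5 of the new diene.

How high is the barrier to this step? The saddle point and the minima on both sides were optimised at B3LYP-D3(BJ)/def2-SVP in gas phase, and every other level named here is a single point on those structures. Energies are given in electronic energy at B3LYP-D3(BJ)/def2-SVP in the gas phase, unless something else is named, and a barrier is counted from the reactant at its lowest located minimum. For the level of the structures themselves, the step has a barrier of 9.8 kcal/mol in electronic energy above the reactant at its lowest located minimum at B3LYP-D3(BJ)/def2-SVP in the gas phase.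

What does the step give when the basis set alone is changed? That single point gives it a barrier of 8.1 kcal/mol in electronic energy above the reactant at its lowest located minimum at B3LYP-D3(BJ)/def2-TZVP//B3LYP-D3(BJ)/def2-SVP in the gas phase.

And with another functional on that basis set? The next single point brings a barrier of 11.6 kcal/mol in electronic energy above the reactant at its lowest located minimum at M06-2X/def2-TZVP//B3LYP-D3(BJ)/def2-SVP in the gas phase. Then comes a barrier of 12.3 kcal/mol in electronic energy above the reactant at its lowest located minimum at PBE0-D3(BJ)/def2-TZVP//B3LYP-D3(BJ)/def2-SVP in the gas phase. One level remains, with a functional and a basis set of its own, and it gives the step a barrier of 13.6 kcal/mol in electronic energy above the reactant at its lowest located minimum at ωB97X-D/6-311+G(d,p)//B3LYP-D3(BJ)/def2-SVP in the gas phase.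

Now the reaction energies, in the same order of levels. The ring going to the diene and dinitrogen starts the series with a reaction energy of -29.6 kcal/mol in electronic energy between the separate, relaxed molecules of the two sides at B3LYP-D3(BJ)/def2-SVP in the gas phase. The change of basis set alone gives a reaction energy of -35.7 kcal/mol in electronic energy between the separate, relaxed molecules of the two sides at B3LYP-D3(BJ)/def2-TZVP//B3LYP-D3(BJ)/def2-SVP in the gas phase. The next entry is a reaction energy of -36.0 kcal/mol in electronic energy between the separate, relaxed molecules of the two sides at M06-2X/def2-TZVP//B3LYP-D3(BJ)/def2-SVP in the gas phase. Then comes a reaction energy of -25.8 kcal/mol in electronic energy between the separate, relaxed molecules of the two sides at PBE0-D3(BJ)/def2-TZVP//B3LYP-D3(BJ)/def2-SVP in the gas phase. The last single point brings a reaction energy of -32.4 kcal/mol in electronic energy between the separate, relaxed molecules of the two sides at ωB97X-D/6-311+G(d,p)//B3LYP-D3(BJ)/def2-SVP in the gas phase.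

How large is each shift of the barrier against the level of the structures? For the change of basis set alone, going from B3LYP-D3(BJ)/def2-SVP to B3LYP-D3(BJ)/def2-TZVP//B3LYP-D3(BJ)/def2-SVP, in electronic energy in the gas phase, lowers the barrier, counted from the reactant at its lowest located minimum, by 1.7 kcal/mol. For the next level, going from B3LYP-D3(BJ)/def2-SVP to M06-2X/def2-TZVP//B3LYP-D3(BJ)/def2-SVP, in electronic energy in the gas phase, raises the barrier, counted from the reactant at its lowest located minimum, by 1.8 kcal/mol. For the one after it, going from B3LYP-D3(BJ)/def2-SVP to PBE0-D3(BJ)/def2-TZVP//B3LYP-D3(BJ)/def2-SVP, in electronic energy in the gas phase, raises the barrier, counted from the reactant at its lowest located minimum, by 2.5 kcal/mol. For the remaining level, going from B3LYP-D3(BJ)/def2-SVP to ωB97X-D/6-311+G(d,p)//B3LYP-D3(BJ)/def2-SVP, in electronic energy in the gas phase, raises the barrier, counted from the reactant at its lowest located minimum, by 3.9 kcal/mol.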